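`C[C:9]#[N+:1][S-:3].CC(C)(C)[C:6]#[CH:2]>>CC(C)(C)[c:6]1[c:9](C)[n:1][s:3][cH:2]1`

`Fc1ccc([C:9]#[N+:1][S-:3])cc1.CC(C)(C)[C:6]#[CH:2]>>CC(C)(C)[c:6]1[c:9](-c2ccc(F)cc2)[n:1][s:3][cH:2]1`

Taken from left to right as drawn, the one reaction is a 1,3-dipolar cycloaddition of a nitrile sulfide to an alkyne and so is the other.

The single change between the two reactions is the group on C9: a methyl group in the methyl member, a 4-fluorophenyl group in the 4-fluorophenyl member. Two molecules stand on the left-hand side of each reaction. One is the nitrile sulfide, an open chain of C9, N1 and S3 with a triple bond between C9 and N1, a formal positive charge on N1 and a formal negative charge on S3. The other, the same alkyne in both members, has a triple bond between C6 and C2, with a tert-butyl group on C6 and a hydrogen on C2. One molecule stands on the right-hand side of each reaction: a five-membered ring of C6, C9, N1, S3 and C2 that carries no formal charges. Two bonds of this ring have no counterpart on the left-hand side: the new bonds C9-C6 and S3-C2. Neither triple bond remains, and the atoms they joined stand as bonded neighbours in the ring. The varied group sits directly on C9, an atom whose bonds change, on both sides: at the chain end opposite S3 on the left-hand side, and on the ring carbon between N1 and C6 on the right-hand side. In the 4-fluorophenyl member, the fluorine stands on the phenyl carbon para to the one bonded to C9, outside the five-membered ring.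

The same structures, those optimised at B3LYP-D3(BJ)/def2-SVP, are used at both levels; both reaction energies are defined alike: the difference between the separate, relaxed molecules of the two sides, with the left-hand side subtracted; what is compared throughout is the electronic reaction energy in the gas phase; two reaction energies within 1.0 kcal/mol of each other are too close to call; otherwise the more negative one is named as the lower.

For the reaction energy at M06-2X/def2-TZVP the calculation returns -75.5 kcal/mol for the methyl member and -73.6 kcal/mol for the 4-fluorophenyl member; the two differ by 1.9 kcal/mol, with the methyl member the lower.

At ωB97M-V/def2-TZVP, -81.8 kcal/mol is computed as the reaction energy of the methyl member, -81.3 kcal/mol as that of the 4-fluorophenyl member, 0.5 kcal/mol from each other: no lower member is named.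

The difference, the 4-fluorophenyl member's reaction energy less the methyl member's, is itself a reaction energy: that of a formal exchange, the 4-fluorophenyl member's reaction run forwards and the methyl member's run backwards.

The shifts from M06-2X/def2-TZVP to ωB97M-V/def2-TZVP are -6.3 kcal/mol (the methyl member) and -7.7 kcal/mol (the 4-fluorophenyl member); with its sign, the difference is +1.9 kcal/mol before and +0.5 kcal/mol after the change, 1.4 kcal/mol apart.

The count for this class covers 363 pairs built from 281 reactions: one reaction energy shifts by 7.0 kcal/mol and a pair's difference by 0.2 kcal/mol (median sizes); in eight pairs out of ten the difference changes by 0.6 kcal/mol at most; for the 195 pairs that can be ranked at M06-2X/def2-TZVP, the ranking at ωB97M-V/def2-TZVP is the same in 185, reversed in none and too close to call in 10; this pair was itself counted.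

For a pair of the class that was not counted, the difference at ωB97M-V/def2-TZVP can be put equal to the one at M06-2X/def2-TZVP, a rule that is off by 0.6 kcal/mol or less eight times out of ten; of the 195 ranked pairs the ranking survives in 185; single reaction energies are shifted at least twice as much, 7.0 kcal/mol against 0.2 kcal/mol in the median; agreement between the two settings is counted; the accuracy of either level is a separate matter.

In this pair the difference changes by 1.4 kcal/mol, outside the rule's 0.6 kcal/mol; the ranking that can be given at M06-2X/def2-TZVP, with the methyl member lower, is too close to call at ωB97M-V/def2-TZVP.

How often such an estimate holds was counted on some computed cases of the class; for further cases it may hold less often.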